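`Cc1ccc([C@@H:2]([O:7][C:4](C)=[O:5])[CH3:1])cc1`

C2 carries the methyl carbon C1, the acetate oxygen O7 and an aryl ring, and C4, joined to O7, holds the carbonyl oxygen O5. The 4-methylphenyl member starts from `CC(=O)O[C@@H](C)c1ccc(C)cc1`, the 4-(methoxycarbonyl)phenyl member from `COC(=O)c1ccc([C@H](C)OC(C)=O)cc1`. The step of the 4-methylphenyl member is drawn as `Cc1ccc([C@@H:2]([O:7][C:4](C)=[O:5])[CH3:1])cc1>>C[C:4]([OH:5])=[O:7].Cc1ccc([CH:2]=[CH2:1])cc1`. H1-O5 forms, H1-C1 breaks and C2-O7 breaks, and the reacting atoms form a ring of six atoms at the transition state.

Where does the change sit? The position para to C2 on the ring holds a methyl group in one member and a methoxycarbonyl group in the other. The varied group stands on no reacting atom; it belongs to the ring joined to C2, an atom that loses its bond to O7.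

What should that do to the barrier? The forecaster reasoned that C2 would carry a partial positive charge at the transition state. It expected the ring to share that charge. A para methyl group should stabilise it as a mild donor. A para ester group should pull density out of the ring and make the charge less comfortable. The forecaster concluded that the methyl member would have the lower barrier. It guessed a size for the gap as well.

Energies are given in electronic energy at ωB97M-V/def2-TZVP//B3LYP-D3(BJ)/def2-SVP in the gas phase, unless something else is named, and a barrier is counted from the reactant at its lowest located minimum. The blind forecast that the 4-methylphenyl member would have the lower barrier holds: the barrier in electronic energy above the reactant at its lowest located minimum at ωB97M-V/def2-TZVP//B3LYP-D3(BJ)/def2-SVP in the gas phase for the 4-methylphenyl member, 48.7 kcal/mol, is lower than that for the 4-(methoxycarbonyl)phenyl member, 50.0 kcal/mol. In the calculation, the barrier in electronic energy above the reactant at its lowest located minimum at ωB97M-V/def2-TZVP//B3LYP-D3(BJ)/def2-SVP in the gas phase of the 4-methylphenyl member lies 1.3 kcal/mol below that of the 4-(methoxycarbonyl)phenyl member. As to the size of that gap, the blind forecast of 2.0 kcal/mol for the gap by which the 4-methylphenyl member would lie below the other, both barriers taken in electronic energy above the reactant at its lowest located minimum at ωB97M-V/def2-TZVP//B3LYP-D3(BJ)/def2-SVP in the gas phase, came out 0.7 kcal/mol too large, which counts as a hit.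

How do the two transition states look? Charges are IAO charges and bond orders are Wiberg bond orders in the IAO basis, at B3LYP-D3(BJ)/def2-SVP. Start with C2-O7, the bond on the carbon that bears the ring, and set it beside the two bonds to H1. At the transition state of the 4-methylphenyl member, H1-O5 is less advanced than C2-O7, and at the transition state of the 4-methylphenyl member, C2-O7 is further along than H1-C1. Turning to the other member, at the transition state of the 4-(methoxycarbonyl)phenyl member, H1-O5 is less advanced than C2-O7, and at the transition state of the 4-(methoxycarbonyl)phenyl member, H1-C1 is less advanced than C2-O7.

What of the oxygen at the breaking bond? The optimised structures carry -0.51 e on O7 at the transition state of the 4-methylphenyl member, against -0.49 e on O7 at the transition state of the 4-(methoxycarbonyl)phenyl member. For the remaining measures of the saddle point, the two members are about the same in the mean share of their change in bond order that the three forming and breaking bonds have made, the charge on H1, the charge on C1, the charge on C2, the charge on O5 and the synchronicity, all at the transition state. On its place along the path, the transition state is central in both members.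

Where does the step end? The 4-methylphenyl member gives `CC(=O)O` and `C=Cc1ccc(C)cc1`, the 4-(methoxycarbonyl)phenyl member gives `CC(=O)O` and `C=Cc1ccc(C(=O)OC)cc1`. Between the two sides, the reaction energy in electronic energy between the separate, relaxed molecules of the two sides at ωB97M-V/def2-TZVP//B3LYP-D3(BJ)/def2-SVP in the gas phase for the 4-(methoxycarbonyl)phenyl member, 18.0 kcal/mol, and that for the 4-methylphenyl member, 18.0 kcal/mol, are about the same.

And with the functional used for the geometries? The barrier in electronic energy above the reactant at its lowest located minimum at B3LYP-D3(BJ)/def2-SVP in the gas phase for the 4-(methoxycarbonyl)phenyl member, 43.9 kcal/mol, is higher than that for the 4-methylphenyl member, 42.3 kcal/mol.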